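The question is how high the barrier of the step `C1C(CN1c1c([c:9]([Cl:6])nc(C)n1)C)NC(c1c(c2c(C)c(nnc2s1)Cl)N)=O.c1cc[n-:3]c1>>C(=O)(c1c(N)c2c(c(nnc2s1)Cl)C)NC1CN(c2nc(C)n[c:9](-[n:3]3cccc3)c2C)C1.[Cl-:6]` lies, and how long C9-N3 and C9-Cl6 are at its transition state.

The forecaster could see the structures, the bonds that change, the level and the medium; it could see no number of the calculation. What happens here is an attack of an anionic nucleophile on a halogen-bearing aromatic carbon. In the substrate C9 carries Cl6, and in the pyrrolide the negative charge sits on N3. C9-N3 forms and C9-Cl6 breaks.

The forecaster reasoned that the amino group of the four-membered ring and the two methyl groups would donate into the pyrimidine ring and make it a poor electrophile. The methyl group next to C9 should press against the incoming pyrrole ring, and the forecaster took the pyrrolide for a weak nucleophile, probably wrongly, as this anion is normally a good one. The forecaster thought that these factors would raise the barrier. Against this, the forecaster argued that the anion in the gas phase would pass charge readily to the ring. It judged that the large substrate would help to spread that charge. It expected contacts between the two partners to be partly given up at the saddle point. The forecaster concluded that these effects would partly offset each other in the barrier. The forecaster reasoned that the deactivated ring and the supposedly weak nucleophile would give an adduct-like transition state. It expected C9-N3 to be longer there than in the product, and it expected C9-Cl6 to be clearly stretched from its length in the reactant.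

The neural network potential OrbMol v2 supplied the energies and geometries. Numbers mean gas-phase electronic energy, counted from the partners' complex.

The step comes out with a 20.1 kcal/mol barrier. The blind forecast of 18.0 kcal/mol for the barrier ended up 2.1 kcal/mol too low. The energy balance of the step is a -45.8 kcal/mol reaction energy, between the path's two minima, where the products stay together as one complex. The barrier is counted from one conformer and arrangement of the partners, and a lower one is not ruled out.

Now the new bond. The product has C9-N3 measuring 1.42 Å at the end of the path, and the optimised saddle point shows C9-N3 at 2.12 Å at the saddle point. The forecast of 1.87 Å for C9-N3 lay 0.25 Å too short. Charges and Wiberg bond orders were computed with GFN2-xTB. The new bond shows a C9-N3 bond order of 0.26 at the saddle point.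

The bond to chlorine remains. The saddle point shows a C9-Cl6 bond order of 0.91. The reactant has C9-Cl6 at 1.75 Å at the path's start, and the saddle point has a C9-Cl6 length of 1.78 Å in the transition structure. The forecast of 2.08 Å for C9-Cl6 turned out 0.30 Å too long. The potential was built to copy ωB97M-V/def2-TZVPD. One shift fitted to DFT on similar steps lowered the energy of the saddle point by three tenths of a kcal/mol.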